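Which groups sit on the reacting atoms, and what can be said before any energy is known? The drawing has to answer first: `C/[N+:5]([O-:9])=[CH:1]/c1ccccc1F.CC(=O)[C:4]#[CH:7]>>CC(=O)[C:4]1=[CH:7][O:9][N:5](C)[C@@H:1]1c1ccccc1F`. C1 carries a hydrogen and a phenyl ring with a fluorine in the ortho position. C1 is doubly bonded to N5, which carries a methyl group and a formal positive charge, and O9 on N5 carries the formal negative charge. On the other partner, C4 bears an acetyl group and C7 bears a hydrogen.

As drawn, from left to right, this step is a 1,3-dipolar cycloaddition of a nitrone to an alkyne.

What must change? C1-C4 forms and O9-C7 forms. C1-N5 drops to a single bond, and C4-C7, drawn triple, stands as a double bond in the product. The product holds a ring of five atoms: C1, C4, C7, O9 and N5.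

What might one have expected from this? The forecaster reasoned that the ketone would make the alkyne an eager partner for the nitrone. It thought the aryl ring and its fluorine would hinder the new bond at C1. For the energy of the whole step, the forecaster reasoned that two pi bonds would be traded for two sigma bonds. It expected the weak alkyne pi bond to make that trade pay, and it expected the weak nitrogen-oxygen bond of the product to temper the gain.

Before any energy can be trusted, its terms need fixing: what follows is electronic energy at ωB97M-V/def2-TZVP on geometries from B3LYP-D3(BJ)/def2-SVP in the gas phase, with each barrier counted from the separated molecules, wherever nothing else is named. How high, then, is the saddle point? The calculation arrives at a barrier that comes to 9.3 kcal/mol above the separated molecules, in electronic energy at ωB97M-V/def2-TZVP//B3LYP-D3(BJ)/def2-SVP in the gas phase. On the height of this barrier, the blind forecast of 13.0 kcal/mol for the barrier in electronic energy above the separated molecules at ωB97M-V/def2-TZVP//B3LYP-D3(BJ)/def2-SVP in the gas phase turned out 3.7 kcal/mol too high.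

Can one functional be taken on its own word? One set of structures, the saddle point and the minima on both sides as optimised at B3LYP-D3(BJ)/def2-SVP, gives a barrier in electronic energy above the separated molecules in the gas phase of 4.6 kcal/mol at B3LYP-D3(BJ)/def2-SVP, 8.8 kcal/mol at M06-2X/6-311+G(d,p), 3.2 kcal/mol at PBE0-D3(BJ)/def2-SVP and 9.3 kcal/mol at ωB97M-V/def2-TZVP. Measured from the geometry's own functional, one shift reads as follows in full: in electronic energy in the gas phase, the change from B3LYP-D3(BJ)/def2-SVP to M06-2X/6-311+G(d,p)//B3LYP-D3(BJ)/def2-SVP raises the barrier, counted from the separated molecules, by 4.2 kcal/mol. The other shift is of the opposite sign: in electronic energy in the gas phase, the change from B3LYP-D3(BJ)/def2-SVP to PBE0-D3(BJ)/def2-SVP//B3LYP-D3(BJ)/def2-SVP lowers the barrier, counted from the separated molecules, by 1.4 kcal/mol.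

Where does the step lead? The path ends on a reaction energy of -44.7 kcal/mol between the minima at the two ends of the path, in electronic energy at ωB97M-V/def2-TZVP//B3LYP-D3(BJ)/def2-SVP in the gas phase. The same path also has a reaction energy of -40.9 kcal/mol between the minima at the two ends of the path, in electronic energy at B3LYP-D3(BJ)/def2-SVP in the gas phase. The step further shows a reaction energy of -52.6 kcal/mol between the separate, relaxed molecules of the two sides, in electronic energy at ωB97M-V/def2-TZVP//B3LYP-D3(BJ)/def2-SVP in the gas phase. The blind forecast of -38.0 kcal/mol for the reaction energy in electronic energy between the separate, relaxed molecules of the two sides at ωB97M-V/def2-TZVP//B3LYP-D3(BJ)/def2-SVP in the gas phase turned out 14.6 kcal/mol too high.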